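The azide `N#CC[N:4]=[N+:1]=[N-:2]` carries one substituent, a cyanomethyl group, and it stands on N4: a single methylene links N4 to the cyano group. The other two atoms of the azide chain bear no substituent; N1, in the middle, has the formal positive charge, and N2, at the end, has the formal negative charge. In the alkene `COC[C:5](C)=[CH2:6]` both substituents stand on one carbon: C5 bears a methyl group and a methoxymethyl group, whose methylene lies between C5 and the ether oxygen. C6 is the unsubstituted methylene end, with two hydrogens. The cyano group and the ether oxygen are each separated from a reacting atom by one methylene, and neither has a bond that changes as drawn.

The two molecules join at both ends of the azide chain. N4-C6 forms between the substituted nitrogen and the methylene end of the alkene, and N2-C5 forms between the terminal nitrogen and the disubstituted carbon. N4-N1, drawn double in the azide, drops to a single bond, and C6-C5 drops to a single bond as well. N1-N2 is drawn double on both sides of the arrow. The drawings establish connectivity and formal charges; the course of these changes along the path lies outside what they show.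

The product `COC[C@:5]1(C)[N:2]=[N:1][N:4](CC#N)[CH2:6]1` is a triazoline, a five-membered ring of three nitrogens and two carbons, with no formal charges. Around the ring the atoms run C5, N2, N1, N4, C6. The cyanomethyl group stands on N4, now a ring nitrogen. C6 is a ring methylene between N4 and C5. C5 is a quaternary ring carbon that holds the methyl and methoxymethyl groups, and the product is drawn with a defined configuration at this centre.

This reaction's class has a card, which rests on 46 reactions of our own computing; each is, as drawn, a 1,3-dipolar cycloaddition of an azide to an alkene, and has a path that joins its two ends; all of them are computed here along the path that bonds the substituted carbon of the alkene to the terminal nitrogen of the azide, and pair an azide with a 1,1-disubstituted alkene. A barrier counts from the separated molecules; all energies are electronic, at ωB97M-V/def2-TZVP//B3LYP-D3(BJ)/def2-SVP in the gas phase. The card's median barrier is 19.2 kcal/mol, and eight of ten of its barriers lie between 15.7 kcal/mol and 22.0 kcal/mol. With each member left out in turn, the median of the others misses its barrier by 2.5 kcal/mol on the mean and comes within two kcal/mol for 33% of them. The card's estimate for this reaction, made without it, comes to 19.2 kcal/mol. Its calculated barrier is 18.7 kcal/mol. Against the card's middle eight tenths this barrier lies inside the span. At 0.5 kcal/mol too high, the estimate's miss is smaller than the card's mean error of 2.5 kcal/mol. At the saddle point, N4-C6: between 2.02 Å and 2.18 Å in eight of ten of the card's reactions, 2.12 Å by the card's estimate, 2.19 Å in the calculation; N2-C5: between 2.14 Å and 2.28 Å in eight of ten of the card's reactions, 2.19 Å by the card's estimate, 2.18 Å in the calculation. The saddle point is early, judged by how far the bond changes have come.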